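Which bonds are made and broken, between which labelled atoms, in `C[N:4]=[N+:3]=[N-:7].Fc1ccc(C[C:5]#[CH:2])cc1>>C[n:4]1[n:3][n:7][c:5](Cc2ccc(F)cc2)[cH:2]1`, and what barrier does this step have?

As drawn, from left to right, this step is a 1,3-dipolar cycloaddition of an azide to an alkyne.

Two bonds form, N4-C2 and N7-C5, and no bond on the drawing breaks. The azide `C[N:4]=[N+:3]=[N-:7]` is a chain of three nitrogens: N4 carries the methyl group and is drawn double to N3, N3 bears the formal plus charge and is drawn double to N7, and N7, the terminal nitrogen, bears the formal minus charge. The alkyne `[CH:2]#[C:5]Cc1ccc(F)cc1` has its triple bond between C2 and C5. C2 is the terminal carbon and carries one hydrogen. C5 carries a methylene group, and this methylene links it to a benzene ring with fluorine para to that link. In the product `C[n:4]1[cH:2][c:5](Cc2ccc(F)cc2)[n:7][n:3]1`, the atoms N4, N3, N7, C5 and C2 stand in a five-membered ring, a triazole, with N4 bonded to C2 and N7 bonded to C5. The product bears no formal charge.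

Barriers are heights above the separated molecules; the barriers told here are electronic energies, all at B3LYP-D3(BJ)/def2-SVP; every structure stays as optimised in the gas phase; a solvent model changes the energy alone. This step's barrier is 14.4 kcal/mol in the gas phase and 15.5 kcal/mol in a conductor-like polarizable continuum model of toluene: a change of +1.1 kcal/mol. Across the 486 steps counted in this class, eight of ten shifts lie from +0.6 kcal/mol to +1.7 kcal/mol, around a median of +1.1 kcal/mol; this step belongs to those counted and lies within that span. Where a further step of this class comes in, its barrier in the gas phase plus 1.1 kcal/mol stands for the one in the conductor-like model of toluene, the margin being 0.6 kcal/mol, the farthest that the span runs from its median; such a margin leaves the continuum model's own error aside; with 0.6 kcal/mol of margin on 1.1 kcal/mol, eight cases of ten share the sign of the shift, while its size runs from +0.6 kcal/mol to +1.7 kcal/mol. For the step at hand, 14.4 kcal/mol plus 1.1 kcal/mol gives 15.5 kcal/mol, the very value computed in the conductor-like model of toluene, to the tenth; had nothing been added, 1.1 kcal/mol would lie between the two.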